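Look with me at what sits on the reacting atoms in `Cl/[CH:4]=[CH:3]/[CH:2]=[CH2:6].Brc1ccc(C[CH:8]=[O:5])cc1>>Cl[C@@H:4]1[CH:3]=[CH:2][CH2:6][O:5][C@H:8]1Cc1ccc(Br)cc1`. What do you see on the left? C4 carries the chlorine and is double-bonded to C3. C3 is joined by a single bond to C2, and C2 is double-bonded to C6, a methylene end. In the second molecule, C8 is the aldehyde carbon: it carries the double-bonded oxygen O5, one hydrogen and a methylene group, and that group leads to a benzene ring with bromine at the opposite position.

Now what does the right side demand? C4-C8 forms and C6-O5 forms, and these two new bonds close a six-membered ring of C4, C3, C2, C6, O5 and C8. The chlorine stays on C4, and the methylene group stays on C8. C3-C2 rises to a double bond, while C4-C3, C2-C6 and C8-O5 each drop to a single bond. As drawn, from left to right, this step is a hetero-Diels-Alder reaction of a diene with a heterodienophile. At the saddle point the reacting atoms form a ring of six atoms, and the shape is exo.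

Where was that structure found? The saddle point and the minima on both sides were optimised at B3LYP-D3(BJ)/def2-SVP, and every other level in this case is a single point on those geometries. The level is B3LYP-D3(BJ)/def2-SVP in the gas phase, the energies are given in electronic energy and a barrier is counted from the separated molecules, unless something else is named. What does a change of level do to the barrier, and how high is the barrier at each level?

Start with the change of basis set: in electronic energy in the gas phase, the change from B3LYP-D3(BJ)/def2-SVP to B3LYP-D3(BJ)/6-31G(d)//B3LYP-D3(BJ)/def2-SVP moves the barrier, counted from the separated molecules, by 0.4 kcal/mol: the two values count as about the same. Now take the change of both functional and basis set: in electronic energy in the gas phase, the change from B3LYP-D3(BJ)/def2-SVP to M06-2X/def2-TZVP//B3LYP-D3(BJ)/def2-SVP raises the barrier, counted from the separated molecules, by 6.9 kcal/mol.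

So how high is the barrier at each level? Keeping the structures of the saddle point and of the minima on both sides as B3LYP-D3(BJ)/def2-SVP gave them, the barrier in electronic energy above the separated molecules in the gas phase is 16.8 kcal/mol at B3LYP-D3(BJ)/def2-SVP, 16.4 kcal/mol at B3LYP-D3(BJ)/6-31G(d) and 23.7 kcal/mol at M06-2X/def2-TZVP.

And what about the step as a whole? The calculation assigns it a -30.4 kcal/mol reaction energy at B3LYP-D3(BJ)/def2-SVP in the gas phase, in electronic energy, between the separate, relaxed molecules of the two sides. Next stands a -30.3 kcal/mol reaction energy at B3LYP-D3(BJ)/6-31G(d)//B3LYP-D3(BJ)/def2-SVP in the gas phase, in electronic energy, between the separate, relaxed molecules of the two sides. Then comes a -30.5 kcal/mol reaction energy at M06-2X/def2-TZVP//B3LYP-D3(BJ)/def2-SVP in the gas phase, in electronic energy, between the separate, relaxed molecules of the two sides.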